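As drawn, the reaction is `c1(OCC(=O)N(c2[c:7]cc(O)nc2)C[CH:4]=[CH2:1])ccccc1C(C)(C)C>>n1cc2[c:7](cc1O)[CH2:1][CH:4]CN2C(=O)COc1ccccc1C(C)(C)C`. C7 is a pyridine ring carbon that bears the unpaired electron, and it stands next to the ring carbon carrying the amide nitrogen. That nitrogen also carries the allyl group, whose terminal methylene is C1 and whose inner alkene carbon is C4. The amide carbonyl carries a methylene joined through oxygen to a benzene ring with a tert-butyl group. What must change? The C1-C7 bond forms and C1-C4 drops to a single bond, which leaves the unpaired electron on C4.

The drawing shows a closure of a six-membered ring by an aryl radical on an allyl group.

What could one say from the structures alone? The forecaster reasoned that a very reactive aryl radical forming a strong carbon-carbon bond should give a long forming bond at the transition state. The forecaster expected the short tether through the nitrogen to make it hard for C7 to reach C1. Twisting the pyridine ring to aim the radical lobe at the alkene should add a cost, and freezing the allyl rotors should add another.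

Those are arguments, so the sceptic asks for the geometry. How far apart do C1 and C7 stand at the saddle point? The computation shows C1-C7 at 2.32 Å in the transition state. The guess of 2.32 Å for C1-C7 was right to the printed digit. And the alkene bond? The optimised structures have C1-C4 of length 1.32 Å at the reactant end of the path, C1-C4 at 1.35 Å in the transition state and C1-C4 at 1.49 Å in the path's last minimum.

How high is the climb to that geometry? For the energies, numbers mean gas-phase free energy (298 K, 1 atm, low modes treated after Grimme), counted from the minimum at the start of the path. Behind the geometries and energies stands OrbMol v2, a neural network potential. This step has a barrier of 5.8 kcal/mol. The blind guess of 9.5 kcal/mol for the barrier was 3.7 kcal/mol too high. One question remains: where does the step finish? It comes with a -38.0 kcal/mol reaction energy, between the path's two minima. A single starting conformer stands behind the barrier. The potential imitates ωB97M-V in def2-TZVPD.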